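In `[CH2:7]=[O+:3][O-:2].CC(=O)/[CH:9]=[CH:1]/Cl>>CC(=O)[C@H:9]1[CH2:7][O:3][O:2][C@@H:1]1Cl`, the alkene carbon C9 carries an acetyl group and its partner C1 carries a chlorine atom, and each of the two also bears one hydrogen. As drawn, from left to right, this step is a 1,3-dipolar cycloaddition of a carbonyl oxide to an alkene. The left-hand molecule, `[CH2:7]=[O+:3][O-:2]`, is a chain of three atoms: the methylene carbon C7, the middle oxygen O3 with a formal positive charge, and the end oxygen O2 with a formal negative charge. The other molecule, `CC(=O)/[CH:9]=[CH:1]/Cl`, is a ketone whose carbonyl carbon is joined to the double bond C9-C1. The product `CC(=O)[C@H:9]1[CH2:7][O:3][O:2][C@@H:1]1Cl` is a five-membered ring of three carbons and two oxygens, a cyclic peroxide. New on the product side are C7-C9 and O2-C1, the two bonds that form. C7-O3 drops to a single bond, and C9-C1 drops to a single bond. The formal charges on O3 and O2 are gone, and C9 and C1 are drawn as stereocentres. Both levels are run on one set of geometries, from B3LYP-D3(BJ)/def2-SVP; by reaction energy is meant the difference between the separate, relaxed molecules of the two sides; electronic energies in the gas phase are used throughout. At B3LYP/def2-SVP this step's reaction energy is -61.4 kcal/mol; at B3LYP-D3(BJ)/def2-SVP it is -66.8 kcal/mol: a shift of -5.4 kcal/mol. Among the 241 steps counted for this class, the shift has its median at -5.2 kcal/mol; -6.5 kcal/mol to -4.5 kcal/mol holds eight of ten; this step is among those counted and lies inside that span. On a further step of the class, take 5.2 kcal/mol off its reaction energy at B3LYP/def2-SVP to estimate the one at B3LYP-D3(BJ)/def2-SVP, allowing 1.3 kcal/mol, that span's farthest reach from its median; such a margin covers the move from one level to the other and says nothing of the error left at the second. Applied to this step, the rule turns -61.4 kcal/mol into -66.6 kcal/mol (less 5.2 kcal/mol); the calculation at B3LYP-D3(BJ)/def2-SVP has -66.8 kcal/mol; the difference, 0.2 kcal/mol, is inside the margin.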